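Faced with `COC(=O)[c:5]1nc[cH:3][n:9][n:1]1.c1ccc([C:2]#[CH:6])nc1>>COC(=O)[c:5]1nc[cH:3][c:2](-c2ccccn2)[cH:6]1.[N:9]#[N:1]`, the forecaster reasoned that the ring would act as an electron-poor diene across its carbons C5 and C3, and that the alkyne would supply the other two carbons. As drawn, from left to right, this step is a Diels-Alder reaction of a triazine or pyridazine with an alkyne in which dinitrogen leaves in the same kinetic step. From the saddle point the path followed at this level leads down to the aromatic ring and N2 and passes the bicyclic adduct's geometry without stopping at a minimum.

What do the drawn structures offer? Partner A is `COC(=O)[c:5]1nc[cH:3][n:9][n:1]1`, which bears N1, C3, C5 and N9, and partner B is `[CH:6]#[C:2]c1ccccn1`, which bears C2 and C6. In partner A the ester group stands on C5, between two ring nitrogens. In partner B a pyridyl ring stands on C2, and C6 carries the hydrogen. Four bonds change as drawn: C5-C6 and C3-C2 form, C5-N1 and N9-C3 break, and N1 and N9 end up in dinitrogen.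

How long should C5-C6 be at the saddle point? The forecaster reasoned that the ester and the two flanking nitrogens would make C5 the most electrophilic carbon of the diene. It mistook C6 for the nucleophilic end of the alkyne, reasoning that the pyridyl group on C2 would stabilize charge at C2, though this electron-withdrawing group in fact makes C6 the electrophilic end. On that pairing, C5-C6 should be a new bond already taking shape at the transition state.

And the bonds that must break? The forecaster reasoned that C5-N1 would break only later; that bond should sit just above its aromatic ring length at the transition state.

How high should the climb be? The forecaster reasoned that the pyridyl group would withdraw electrons, so the electronic match of the two partners should be mediocre. It expected the single ester to help only modestly, and it thought the ring's aromatic character would have to be paid for at the transition state.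

Where on the path should the saddle point stand? The forecaster judged that the forming bonds would still be long and the breaking bonds essentially intact, while both molecules would already have begun to distort. It concluded that the transition state would be central.

Now the calculation. The saddle point it locates has a single imaginary frequency of 477i cm-1. Which bonds move in that mode? Of the stretching of the four forming and breaking bonds in the imaginary mode, C5-C6 makes up 49%, and of the stretching of the four forming and breaking bonds in the imaginary mode, C3-C2 makes up 48%. Of the stretching of the four forming and breaking bonds in the imaginary mode, C5-N1 makes up 2%, and of the stretching of the four forming and breaking bonds in the imaginary mode, N9-C3 makes up 1%.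

How long is the new bond at C5? The finished bond has C5-C6 at 1.40 Å at the product end of the path, and the optimised structure has C5-C6 at 2.16 Å at the transition state. The forecast of 2.15 Å for C5-C6 is 0.01 Å shorter than the calculated value and counts as a hit. C5-C6 at the transition state, 2.16 Å, and C3-C2, 2.17 Å, are about the same.

What of the ring bonds? The ring starts with C5-N1 at 1.33 Å at the reactant end of the path, and the saddle point has C5-N1 at 1.39 Å at the transition state. The forecast of 1.38 Å for C5-N1 is 0.01 Å shorter than the calculated value and counts as a hit. Across the ring, C5-N1 at the transition state, 1.39 Å, and N9-C3, 1.38 Å, are about the same.

How far have the bonds come in bonding terms? For this question, the charges are IAO charges and the bond orders are of Wiberg's kind, in the IAO basis, at B3LYP-D3(BJ)/def2-SVP. C5-C6 has covered 24% of the way to its product bond order at the transition state, and C3-C2 has covered 24% of the way to its product bond order. For the breaking pair, C5-N1 has covered 17% of the way to its product bond order, and N9-C3 has covered 16% of the way to its product bond order. Over the four bonds, the saddle point has a synchronicity of 0.88 at the transition state. On average the four forming and breaking bonds stand at 20% of their change in bond order at the transition state. The blind forecast that the transition state would be central does not hold: the saddle point is early.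

What shape has the path on either side of that point? The path runs in two stages through a single transition state, with no minimum between them. Along the path C5-C6 and C3-C2 change together, and along the path C5-C6 changes before C5-N1.

Does charge pass between the molecules? Partner A has taken up 0.05 e of charge at the transition state, and partner B has given up 0.05 e of charge at the transition state.

What remains is the energy. For all that comes now, energies are given in electronic energy at ωB97X-D/def2-SVP//B3LYP-D3(BJ)/def2-SVP in the gas phase, unless something else is named, and a barrier is counted from the separated molecules. The step as a whole has a reaction energy of -110.1 kcal/mol in electronic energy between the separate, relaxed molecules of the two sides at ωB97X-D/def2-SVP//B3LYP-D3(BJ)/def2-SVP in the gas phase.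

And the climb itself? The barrier in electronic energy above the separated molecules in the gas phase, always with the saddle point and the minima on both sides as optimised at B3LYP-D3(BJ)/def2-SVP, comes to 14.8 kcal/mol at B3LYP-D3(BJ)/def2-SVP, 18.5 kcal/mol at B3LYP-D3(BJ)/def2-TZVP, 18.8 kcal/mol at ωB97M-V/def2-TZVP, 22.1 kcal/mol at ωB97X-D/def2-TZVP and 18.4 kcal/mol at ωB97X-D/def2-SVP. The blind forecast of 27.0 kcal/mol for the barrier in electronic energy above the separated molecules at ωB97X-D/def2-SVP//B3LYP-D3(BJ)/def2-SVP in the gas phase lies 8.6 kcal/mol over the calculated value.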